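Let us start with what stands on the board: `CC[N+:6](=[CH2:8])[O-:3].CO[C:9](C)=[CH2:5]>>CC[N:6]1[CH2:8][CH2:5][C@@:9](C)(OC)[O:3]1`. On the left is the nitrone `[CH2:8]=[N+:6]([O-:3])CC`, with the methylene end C8 and the oxygen O3 both on N6, and an ethyl group on N6 as well. Beside it stands the alkene `[CH2:5]=[C:9](C)OC`, whose C5 is a bare methylene end and whose C9 carries a methyl group and a methoxy group. Two bonds form, C8-C5 and O3-C9. The reacting atoms make a ring of five atoms at a transition state that is exo in both members. Endo and exo go by the alkene's methyl group here, and not by its trifluoromethyl or ether group. Our second reaction keeps the nitrone and changes one group: the alkene is `[CH2:5]=[C:9](C)C(F)(F)F`, with a trifluoromethyl group on C9 where the methoxy group stood. The change sits directly on C9, an atom that gains a bond.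

What would we read from these structures alone? The forecaster reasoned that the methoxy oxygen would push density onto C5. It argued that C5 would then bond to the electrophilic C8 while O3 would reach C9. The forecaster thought the trifluoromethyl group would pull density out of the alkene and make the nitrone the donor. That mode would put O3 on the terminal carbon, so the bonds drawn here should run against the electronic preference. A group of that size on C9 should also hamper the approach of O3. The forecaster concluded that the methoxy member would have the lower barrier, and it guessed a size for the gap.

Unless the sentence names something else, read every energy as electronic energy at ωB97M-V/def2-TZVP on geometries from B3LYP-D3(BJ)/def2-SVP in the gas phase and every barrier as measured from the separated molecules. The blind forecast that the methoxy member would have the lower barrier does not hold: the barrier in electronic energy above the separated molecules at ωB97M-V/def2-TZVP//B3LYP-D3(BJ)/def2-SVP in the gas phase for the methoxy member, 15.2 kcal/mol, is higher than that for the trifluoromethyl member, 10.5 kcal/mol. On the size of the gap, the blind forecast of 3.0 kcal/mol for the gap by which the methoxy member would lie below the other, both barriers taken in electronic energy above the separated molecules at ωB97M-V/def2-TZVP//B3LYP-D3(BJ)/def2-SVP in the gas phase, came out 7.7 kcal/mol too large. Across the pair, the barrier in electronic energy above the separated molecules at ωB97M-V/def2-TZVP//B3LYP-D3(BJ)/def2-SVP in the gas phase of the trifluoromethyl member lies 4.7 kcal/mol below that of the methoxy member.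

Now we look at each transition state. The group sits on C9. The bond to ask about is O3-C9. In the optimised structures, O3-C9 at the transition state of the methoxy member, 2.27 Å, is longer than that bond at the transition state of the trifluoromethyl member, 2.17 Å. By bond order is meant the Wiberg bond order in the IAO basis, at B3LYP-D3(BJ)/def2-SVP. With that, we turn to the other new bond, C8-C5, and to the progress of both. The two members are about the same in the C8-C5 distance, the share of its change in bond order that C8-C5 has made and the share of its change in bond order that O3-C9 has made, all at the transition state. As for the place on the path, the transition state is early in both members.

Where does the step end? Both members close the ring, as `CCN1CC[C@@](C)(OC)O1` and `CCN1CC[C@@](C)(C(F)(F)F)O1`. The reaction energy in electronic energy between the separate, relaxed molecules of the two sides at ωB97M-V/def2-TZVP//B3LYP-D3(BJ)/def2-SVP in the gas phase for the methoxy member, -37.3 kcal/mol, and that for the trifluoromethyl member, -36.9 kcal/mol, are about the same. On the board we also write down that the barrier in electronic energy above the separated molecules at B3LYP-D3(BJ)/def2-SVP in the gas phase for the trifluoromethyl member, 4.5 kcal/mol, is lower than that for the methoxy member, 8.3 kcal/mol.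

And the O3-C9 distance at the transition state, does it go along with the barrier in this pair?

In this pair the lower barrier in electronic energy above the separated molecules at ωB97M-V/def2-TZVP//B3LYP-D3(BJ)/def2-SVP in the gas phase goes with the shorter O3-C9 distance at the transition state.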